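`[BH3-:9][NH3+:7].FC[CH:5]=[O:8]`

The forecaster thought that H9 on boron should carry hydridic character and H7 on nitrogen protic character. It reasoned that the aldehyde would offer matching sites, with the electrophilic carbon C5 for the hydride and the basic oxygen O8 for the proton.

Which molecules and which bonds are at stake? As drawn, from left to right, this step is a transfer of two hydrogens from an amine borane to a carbonyl group. Partner A is `[BH3-:9][NH3+:7]`, which bears H7, H9, N7 and B9, and partner B is `[O:8]=[CH:5]CF`, which bears C5 and O8. In partner A, boron and nitrogen are joined to each other, with H9 on boron and H7 on nitrogen. In partner B, C5 carries the fluoromethyl group and is doubly bonded to O8. Reading the two sides of the drawn step, H7 passes from N7 to O8 and H9 passes from B9 to C5, so two bonds form and two break. H7-O8 and H9-C5 are the new bonds, H7-N7 and B9-H9 are lost, and C5-O8 drops to a single bond. The fluorine and the carbon that bears it take no part in the drawn change.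

How high a barrier should such a step have? The forecaster reasoned that the two transfers would run through one cyclic arrangement. It argued that no charged intermediate would have to form. It expected the fluoromethyl group next to C5 to make that carbon easier for the hydride to attack, and it thought that this should ease the climb. The forecaster guessed a figure for the barrier on that footing.

What should the transition state look like? The forecaster expected the hydride transfer to lead and the proton transfer to lag. It pictured H9-C5 as partly formed at that point. It pictured H7 as still largely bound to N7, since the oxygen would become basic enough to take the proton only as negative charge built on it. The forecaster guessed a length for each of these two bonds. It concluded that the transition state would be central in character.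

So how high is the climb? Unless something else is named, an energy here is an electronic energy at ωB97M-V/def2-TZVP on geometries from B3LYP-D3(BJ)/def2-SVP in the gas phase, and a barrier is counted from the separated molecules. The saddle point carries a single imaginary frequency of 598i cm-1. The path has a single stage. The calculation gives a barrier of 2.6 kcal/mol in electronic energy above the separated molecules at ωB97M-V/def2-TZVP//B3LYP-D3(BJ)/def2-SVP in the gas phase. The blind forecast of 19.0 kcal/mol for the barrier in electronic energy above the separated molecules at ωB97M-V/def2-TZVP//B3LYP-D3(BJ)/def2-SVP in the gas phase was 16.4 kcal/mol too high.

What does each partner pay to reach that geometry, and what comes back? The electronic distortion energy of partner B at B3LYP-D3(BJ)/def2-SVP in the gas phase, 12.0 kcal/mol, is smaller than that of partner A, 16.4 kcal/mol. Against this stands an electronic interaction energy of -32.1 kcal/mol between the two distorted partners at the transition state at B3LYP-D3(BJ)/def2-SVP in the gas phase.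

How do the frontier orbitals of the two partners face each other? Partner A brings the HOMO of partner A at -7.4 eV at B3LYP-D3(BJ)/def2-SVP, and partner B brings the LUMO of partner B at -1.3 eV at B3LYP-D3(BJ)/def2-SVP. The gap from the HOMO of partner B to the LUMO of partner A at B3LYP-D3(BJ)/def2-SVP, 7.6 eV, is larger than the gap from the HOMO of partner A to the LUMO of partner B at B3LYP-D3(BJ)/def2-SVP, 6.1 eV.

Where does the path end? The products are `BN` and `OCCF`. The step comes to a reaction energy of -28.0 kcal/mol in electronic energy between the separate, relaxed molecules of the two sides at ωB97M-V/def2-TZVP//B3LYP-D3(BJ)/def2-SVP in the gas phase.

What are the lengths of the changing bonds at the saddle point? Take the carbon side of the hydride path. The product end has an H9-C5 distance of 1.11 Å at the product end of the path. The optimised transition state has an H9-C5 distance of 1.43 Å at the transition state. The forecast of 1.45 Å for H9-C5 was 0.02 Å too long, which counts as a hit.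

Now the nitrogen side of the proton path. The reactant end has an H7-N7 distance of 1.03 Å at the reactant end of the path. The transition state has an H7-N7 distance of 1.13 Å at the transition state. The forecast of 1.12 Å for H7-N7 was 0.01 Å too short, which counts as a hit.

And the remaining two bonds? The same structure has an H7-O8 distance of 1.40 Å and a B9-H9 distance of 1.35 Å.

What moves in the imaginary mode? H9-C5 makes up 43% of the stretching of the four forming and breaking bonds in the imaginary mode, and H7-O8 makes up 29% of the stretching of the four forming and breaking bonds in the imaginary mode. H7-N7 makes up 13% of the stretching of the four forming and breaking bonds in the imaginary mode, and B9-H9 makes up 15% of the stretching of the four forming and breaking bonds in the imaginary mode.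

By bond order is meant the Wiberg bond order in the IAO basis, by charge the IAO charge, at B3LYP-D3(BJ)/def2-SVP. How far has each of the four bonds come? For the two new bonds, the bond order of H7-O8 at the transition state, 0.26, is smaller than that of H9-C5, 0.38. The bond order of B9-H9 at the transition state, 0.55, is smaller than that of H7-N7, 0.63. The heavy-atom framework stands at C5-O8 with a bond order of 1.41 at the transition state and B9-N7 with a bond order of 0.90. On the hydride path, B9-H9 stands at 44% of its change in bond order, and H9-C5 stands at 41% of its change in bond order. At the transition state, B9-H9 and H9-C5 are about equally far along. On the proton path, H7-N7 stands at 27% of its change in bond order at the transition state, and H7-O8 stands at 27% of its change in bond order. H7-O8 and H7-N7 are about equally far along at the transition state. Across the two paths, at the transition state, B9-H9 is further along than H7-O8. On average the four forming and breaking bonds stand at 35% of their change in bond order at the transition state. The blind forecast that the transition state would be central does not hold: the transition state is early.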